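`C[B:4](C)[C@@H:6]1[CH:3]=[CH:9][CH:7]=[C:5]1C(F)(F)F>>C[B:4](C)[C@H:3]1[CH:6]=[C:5](C(F)(F)F)[CH:7]=[CH:9]1`

`C[B:4](C)[C@H:6]1[CH:3]=[CH:9][CH:7]=[C:5]1C1CC1>>C[B:4](C)[C@@H:3]1[CH:6]=[C:5](C2CC2)[CH:7]=[CH:9]1`

The two reactions drawn here belong to one class: read from left to right, each is a [1,5]-sigmatropic shift of a boryl group around a cyclopentadiene ring.

The single change between the two structures is the group on C5: the trifluoromethyl member carries a trifluoromethyl group there, and the cyclopropyl member a cyclopropyl ring joined through one of its carbons. Everything else is common to both. Each reactant has a five-membered carbon ring of C6, C3, C9, C7 and C5. C6 is the one saturated ring carbon, and it holds a hydrogen and the boron atom B4, which carries two methyl groups. The ring double bonds are C3-C9 and C7-C5. In both reactions B4-C3 forms and B4-C6 breaks in the same step, so boron ends up on the neighbouring ring carbon. Around the ring, C3-C9 and C7-C5 each drop to a single bond, while C6-C5 and C9-C7 each rise to a double bond. The varied group stands on neither boron-bearing carbon: C5 is next to C6, the atom that loses boron, and has no bond to boron on either side. Each product is again a dimethylboryl cyclopentadiene, with C3 now the saturated carbon holding boron and hydrogen, and with C5 still carrying the group.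

For either member a barrier is the height above the reactant at its lowest located minimum; both kinds of energy are asked on one set of geometries, optimised at B3LYP-D3(BJ)/def2-SVP, with the harmonic frequencies from there; the numbers compared are barriers at B3LYP-D3(BJ)/def2-SVP in the gas phase; which barrier is the lower is said only for gaps over 1.0 kcal/mol; for the free energies every molecule counts as an ideal gas at 1 atm and 298.15 K.

In electronic energy one finds a barrier of 6.6 kcal/mol for the trifluoromethyl member and of 3.6 kcal/mol for the cyclopropyl member: the two lie 3.0 kcal/mol apart, and the cyclopropyl member has the lower barrier.

The trifluoromethyl member's barrier stands at 7.4 kcal/mol and the cyclopropyl member's at 4.2 kcal/mol in free energy; between the two lies a gap of 3.2 kcal/mol, the cyclopropyl member being the lower.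

The change from electronic energy to free energy moves the trifluoromethyl member's barrier by +0.8 kcal/mol and the cyclopropyl member's by +0.6 kcal/mol; the gap between the two, counted as the cyclopropyl member's barrier less the trifluoromethyl member's, changes from -3.0 kcal/mol to -3.2 kcal/mol, by 0.2 kcal/mol.

With 71 pairs of 53 reactions of this class counted, the same change of the kind of energy moves a barrier by 0.6 kcal/mol in the median and a pair's gap by 0.3 kcal/mol, sizes without sign; eight of ten gaps move by 0.7 kcal/mol or less; the order that is called in electronic energy, in 45 pairs, stands in free energy in 36, is turned round in none and is too close to call in 9; this pair is one of those counted.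

With a further pair of the class in view, carry the gap over from electronic energy to free energy unchanged and allow 0.7 kcal/mol, which covers eight cases of ten; the barriers themselves move at least twice as far: 0.6 kcal/mol in the median against 0.3 kcal/mol; these numbers leave aside how near the harmonic treatment comes to the truth.

This pair's own move of the gap, 0.2 kcal/mol, lies within the 0.7 kcal/mol of eight in ten; and the order stands: the lower barrier is the cyclopropyl member's in electronic energy and in free energy.

How often such an estimate holds was counted on some computed cases of the class; for further cases it may hold less often.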